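Put yourself where the forecaster stood. You have the drawn structures, the bonds that change, the level and the medium; you have no computed number, no length, no energy and no orbital. Here is the drawing: `COC(=O)[N:8]=[N+:5]=[N-:1].CCC(=O)[C:4](C)=[CH2:7]>>CCC(=O)[C@@:4]1(C)[N:1]=[N:5][N:8](C(=O)OC)[CH2:7]1`. As drawn, from left to right, this step is a 1,3-dipolar cycloaddition of an azide to an alkene. Partner A is `COC(=O)[N:8]=[N+:5]=[N-:1]`, which bears N1, N5 and N8, and partner B is `[CH2:7]=[C:4](C)C(=O)CC`, which bears C4 and C7.

Read the drawing with me. Which atoms carry what? The ester group sits on N8, N5 is the middle atom of the azide chain, and N1 is its free end. C7 is the methylene end of the double bond, and C4 carries a methyl group and the acyl group. Which bonds change? N8-C7 forms and N1-C4 forms, so a five-membered ring closes. N8-N5 drops to a single bond, and C7-C4 drops to a single bond.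

What would you say about the barrier from this alone? The forecaster reasoned that the ester group left partner A electron-poor and that the ketone left partner B electron-poor too. It reasoned that neither orbital pairing would be strongly favourable and that the barrier should suffer for this. The forecaster expected the loss of translational and rotational freedom to add an entropic penalty as well. It guessed one figure for the barrier in free energy above the complex.

And the two new bonds? The forecaster reasoned that the methyl and acyl groups on C4 would hold back the bond to that carbon. It expected the bond from N8 to the open methylene end C7 to be further advanced. It guessed a length for each, with N8-C7 expected to be the shorter.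

What about the look of the transition state? The forecaster reasoned that both bonds would stand short of their final length and yet be substantially formed. It expected a geometry neither reactant-like nor product-like. It concluded that the transition state should sit in the central region of the path.

Now open the calculation. The path runs in one stage. Take the bond to the methylene end. The optimised structure has an N8-C7 distance of 2.09 Å at the transition state. The forecast of 2.10 Å for N8-C7 proved 0.01 Å too long, which counts as a hit. Turn to the carbon with the methyl group. Here the saddle point shows an N1-C4 distance of 2.27 Å. The forecast of 2.30 Å for N1-C4 proved 0.03 Å too long, which counts as a hit. Where do these distances end up? The product end of the path has an N8-C7 distance of 1.46 Å at the product end of the path and an N1-C4 distance of 1.50 Å.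

Lengths are one measure, and bond orders are another. For what comes now, charges are IAO charges and bond orders are Wiberg bond orders in the IAO basis, at B3LYP-D3(BJ)/def2-SVP. At the saddle point you read a bond order of 0.35 for N8-C7 at the transition state and a bond order of 0.28 for N1-C4. The bonds of the azide chain and the alkene stand there with a bond order of 1.36 for N8-N5, a bond order of 1.49 for C7-C4 and a bond order of 2.18 for N5-N1. How far have the two new bonds come? N8-C7 has covered 36% of the way to its product bond order, and N1-C4 has covered 29% of the way to its product bond order. The two forming bonds have made 33% of their change in bond order on average. So what kind of saddle point is this? The blind forecast that the transition state would be central does not hold: this is an early transition state.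

Look at the charges as well. For the nitrogen of the new bond to the methylene end, set N8 with a charge of -0.29 e at the reactant end of the path beside N8 with a charge of -0.20 e at the transition state. For its carbon partner, set C7 with a charge of -0.26 e at the reactant end of the path beside C7 with a charge of -0.19 e at the transition state.

Now the energies. Energies are given in free energy (harmonic, 1 M) at ωB97M-V/def2-TZVP//B3LYP-D3(BJ)/def2-SVP in the gas phase and a barrier is counted from the complex of the two partners, unless something else is named. Begin with the frontier orbitals of the two partners. The gap from the HOMO of partner A to the LUMO of partner B at B3LYP-D3(BJ)/def2-SVP, 6.6 eV, is larger than the gap from the HOMO of partner B to the LUMO of partner A at B3LYP-D3(BJ)/def2-SVP, 5.4 eV. What does the approach cost each partner? The electronic distortion energy of partner A at B3LYP-D3(BJ)/def2-SVP in the gas phase, 20.3 kcal/mol, is larger than that of partner B, 7.0 kcal/mol. Once distorted, the partners meet with an electronic interaction energy of -15.5 kcal/mol between the two distorted partners at the transition state at B3LYP-D3(BJ)/def2-SVP in the gas phase. The 20.3 kcal/mol of electronic energy to distort partner A, the 7.0 kcal/mol of electronic energy to distort partner B and the electronic interaction energy of -15.5 kcal/mol between them add up to the barrier of 11.8 kcal/mol in electronic energy above the separated molecules at B3LYP-D3(BJ)/def2-SVP in the gas phase.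

Where does the path end? Its two ends are separated by a reaction energy of -18.6 kcal/mol at ωB97M-V/def2-TZVP//B3LYP-D3(BJ)/def2-SVP in the gas phase, in free energy (harmonic, 1 M), between the minima at the two ends of the path. And the climb itself? The calculation gives a barrier of 26.7 kcal/mol at ωB97M-V/def2-TZVP//B3LYP-D3(BJ)/def2-SVP in the gas phase, in free energy (harmonic, 1 M), above the complex of the two partners. The blind forecast of 29.0 kcal/mol for the barrier in free energy (harmonic, 1 M) above the complex of the two partners at ωB97M-V/def2-TZVP//B3LYP-D3(BJ)/def2-SVP in the gas phase proved 2.3 kcal/mol too high.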